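`[cH:2]1[cH:1][n:8][n:4][cH:9][n:10]1.CC(C)/[CH:6]=[CH:3]/[N+](=O)[O-]`

The azine partner is a six-membered ring of three carbon and three nitrogen atoms, and each ring carbon carries one hydrogen. C1 has C2 and N8 as ring neighbours, and C9 stands between N4 and N10. On the alkene partner the nitro group sits on C3 and the isopropyl group on C6, and each of these two carbons also carries one hydrogen. The step as drawn is `[cH:2]1[cH:1][n:8][n:4][cH:9][n:10]1.CC(C)/[CH:6]=[CH:3]/[N+](=O)[O-]>>CC(C)[C@@H:6]1[C@@H:9]2[N:4]=[N:8][C@@H:1]([CH:2]=[N:10]2)[C@H:3]1[N+](=O)[O-]`. As drawn, from left to right, this step is a Diels-Alder reaction of an azine with an alkene. Two bonds form, C1-C3 and C9-C6, so C1 and C9 become bridgeheads linked by three bridges of two atoms each: N8 and N4, C2 and N10, C3 and C6. Each new bond joins a ring carbon of the azine to a carbon of the alkene: C1 to the nitro-bearing C3, C9 to the isopropyl-bearing C6. The product is drawn with N8-N4 and C2-N10 as double bonds, and with C3-C6, C1-N8, N4-C9, C2-C1 and C9-N10 as single bonds.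

Energies enter from here on: unless something else is named, an energy here is an electronic energy at B3LYP-D3(BJ)/def2-SVP in the gas phase, and a barrier is counted from the complex of the two partners. Throughout, the bond orders are of Wiberg's kind, in the IAO basis. The path runs in one stage. The pairs to watch are C1 with C3 and C9 with C6. 4% of the way along the stretch of the path in which the bonds change the electronic energy at B3LYP-D3(BJ)/def2-SVP in the gas phase lies 12.6 kcal/mol above the complex of the two partners; C1-C3 measures 2.63 Å (bond order 0.05), C9-C6 measures 2.58 Å (0.06). Where does the transition state lie? The transition state comes at 56% of the stretch of the path in which the bonds change. How long are C1-C3 and C9-C6 at that point? 56% of the way along the stretch of the path in which the bonds change the electronic energy at B3LYP-D3(BJ)/def2-SVP in the gas phase lies 26.5 kcal/mol above the complex of the two partners; C1-C3 measures 2.12 Å (bond order 0.41), C9-C6 measures 2.08 Å (0.43). How high is the saddle point above the complex of the two partners? The calculation gives a barrier of 26.5 kcal/mol in electronic energy above the complex of the two partners at B3LYP-D3(BJ)/def2-SVP in the gas phase, set beside a barrier of 28.2 kcal/mol in electronic energy above the complex of the two partners at ωB97M-V/def2-TZVP//B3LYP-D3(BJ)/def2-SVP in the gas phase. How far have the two forming bonds come in bond order there? At the transition state the two forming bonds stand, on average, at 44% of their change in bond order; under 40% counts as early and over 60% as late, so it is central; the per cent of the stretch measures something else, the place on the way.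

Then C1-C3 and C9-C6 are the bonds to read once more. 76% of the way along the stretch of the path in which the bonds change the electronic energy at B3LYP-D3(BJ)/def2-SVP in the gas phase lies 18.9 kcal/mol above the complex of the two partners; C1-C3 measures 1.91 Å (bond order 0.68), C9-C6 measures 1.86 Å (0.70). At 76% of that stretch the path is not yet at its end: the energy there lies 23.4 kcal/mol above the minimum at the product end of the path. Between the two ends lies a reaction energy of -4.5 kcal/mol in electronic energy between the minima at the two ends of the path at B3LYP-D3(BJ)/def2-SVP in the gas phase. For steps of this kind the more reliable ωB97M-V/def2-TZVP puts the reaction energy about 6 kcal/mol lower than B3LYP-D3(BJ)/def2-SVP does, which would make it about -10 kcal/mol for this step.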